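In `CC[C@@:5]1(c2cccc(Cl)c2)[CH2:8][C:7](=O)[O:3]1`, the ring carbon C5 carries an ethyl group and a chlorophenyl group, and its ring neighbour C8 is a methylene carbon with two hydrogens. The other side of the reaction holds two separate molecules, `CC[C:5](c1cccc(Cl)c1)=[CH2:8]` and `O=[C:7]=[O:3]`. The step drawn here, read from left to right, is a loss of carbon dioxide from a beta-lactone ([2+2] cycloreversion to an alkene).

The four-membered ring of the reactant consists of C5, C8, C7 and O3. C7 is the carbonyl carbon, bonded to C8 and to the ring oxygen O3, and it also carries an unlabelled oxygen as a double bond. C5 has no hydrogen: its four bonds go to O3, to C8, to the methylene carbon of the ethyl group and to a carbon of the aryl ring. On that ring, the chlorine stands meta to the bond to C5. The first product is a terminal alkene, with C8 as its methylene end and C5 as its inner carbon. The second product is carbon dioxide, in which C7 is double-bonded to O3 and to the unlabelled oxygen. Two bonds break: C8-C7 and C5-O3. No bond appears between atoms that were unconnected in the reactant. C8-C5 rises to a double bond, and O3-C7 rises to a double bond. The stereocentre drawn at C5 is absent from the alkene.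

Reaction energies are differences between the separate, relaxed molecules of the two sides; electronic energies in the gas phase are used throughout; both levels are run on one set of geometries, from B3LYP-D3(BJ)/def2-SVP. This step's reaction energy is -7.4 kcal/mol at B3LYP-D3(BJ)/def2-SVP and -6.2 kcal/mol at ωB97M-V/def2-TZVP, a shift of +1.2 kcal/mol. Among the 172 steps counted for this class, the shift has its median at +1.2 kcal/mol; +0.3 kcal/mol to +1.7 kcal/mol holds eight of ten; this step is among those counted and lies inside that span. On a further step of the class, the reaction energy at ωB97M-V/def2-TZVP is estimated as the one at B3LYP-D3(BJ)/def2-SVP plus 1.2 kcal/mol, with a margin of 0.9 kcal/mol, that span's farthest reach from its median; such a margin covers the move from one level to the other and says nothing of the error left at the second. Worked on this step, -7.4 kcal/mol plus 1.2 kcal/mol makes -6.2 kcal/mol: the value at ωB97M-V/def2-TZVP, to the tenth.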